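On seeing `c1(N)c2c(n[c:4]([O-:9])c(C)n2)nc(n1)N.[CH2:6](C(NC)=O)[Cl:1]>>c12c(N)nc(N)nc1n[c:4]([O:9][CH2:6]C(NC)=O)c(C)n2.[Cl-:1]`, the forecaster thought of an attack by O9 on C6 from the back side, with chloride expelled. The drawing shows a substitution of halide by an aryloxide. The substrate consists of two fused six-membered rings with two amino groups and one methyl group, and it carries its anionic oxygen O9 on the ring carbon C4. The chloroacetamide has its methylene carbon C6 between the amide carbonyl and Cl1. As drawn, O9-C6 forms and C6-Cl1 breaks, and the product keeps O9 on C4 beside the new link to C6.

The forecaster judged that the charge of the substrate would be spread over the ring nitrogens and the fused rings, so that O9 should act as a stabilized oxygen and not as a hard, localized alkoxide. That spreading should raise the barrier compared with a simple alkoxide. The forecaster thought the neighbouring amide carbonyl would activate C6. Ion-dipole attraction should bring the electronic energy of the transition state close to that of the separated partners, and the weak nucleophile should keep it somewhat above them. The forecaster reasoned that joining two molecules into one would add an entropy cost on top. For the geometry, the forecaster expected a reaction that releases energy, though less strongly than for a localized anion, because a stabilized oxygen anion would be traded for chloride. The transition state should therefore be fairly central. The forecaster concluded with a value for the barrier and one length each for O9-C6 and C6-Cl1.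

Behind energies and coordinates stands a neural network potential named OrbMol v2. Numbers mean gas-phase free energy (298 K, 1 atm, low modes after Grimme), counted from the separate molecules, if nothing else is said. The height of the step is the first question, and the calculation arrives at a barrier that comes to 17.9 kcal/mol. The blind guess of 15.0 kcal/mol for the barrier turned out 2.9 kcal/mol too low. The path was traced from one starting conformer.

The geometry of the saddle point is the second question. Wiberg bond orders and charges were taken from GFN2-xTB. The changing bonds carry an O9-C6 bond order of 0.45 at the saddle point, a C6-Cl1 bond order of 0.36 and a C4-O9 bond order of 1.36. The arrangement about C6 has an angle O9-C6-Cl1 of 173° in the transition state. Across the two partners, the substrate has given up charge at the transition state, and the chloroacetamide has taken up charge at the transition state.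

Now the forming bond, which appears in the computed structures with O9-C6 at 1.43 Å at the end of the path and O9-C6 measuring 1.89 Å at the saddle point. The guess of 1.97 Å for O9-C6 was 0.08 Å too long. The breaking bond has C6-Cl1 at 1.80 Å at the reactant end of the path and C6-Cl1 measuring 2.38 Å at the saddle. The guess of 2.20 Å for C6-Cl1 proved 0.18 Å too short. The potential was fitted to ωB97M-V in def2-TZVPD.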